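What barrier and what transition state does the step `C[C:5]([CH3:8])=[CH:9]/[C:6](C)=[N:1]/C(F)(F)F>>C[C:5](=[CH2:8])/[CH:9]=[C:6](/C)[NH:1]C(F)(F)F` have? The forecaster could see the structures, the bonds that change, the level and the medium. It could see no number of the calculation.

The drawing alone shows the following. In the reactant, C5 carries two methyl groups, and C8 is the carbon of one of them. C5 is double-bonded to C9, C9 is joined to C6, and C6 carries a methyl group and is double-bonded to N1. N1 bears the trifluoromethyl group. From reactant to product, H8-C8 breaks and H8-N1 forms. C8-C5 rises to a double bond, C5-C9 drops to a single bond, C9-C6 rises to a double bond, and C6-N1 drops to a single bond. As drawn, from left to right, this step is a [1,5] sigmatropic shift of hydrogen from a methyl group, cis to the imine carbon and facing the lone pair of nitrogen, to the nitrogen of a 1-azadiene, giving a dienamine.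

The forecaster reasoned that the hydrogen would have to bridge two atoms while the pi system twists out of conjugation. It reasoned that this would make the shift costly. The forecaster thought nitrogen a better hydrogen acceptor than carbon, and it expected this to make the step a little easier than the all-carbon case. The trifluoromethyl group on N1 should withdraw electron density and make the nitrogen a weaker base; that should damp the help. The forecaster reasoned that a balanced hydrogen transfer would put the transition state near the midpoint of the path. It expected the breaking bond to be stretched somewhat more in relative terms than the forming bond, since carbon-hydrogen bonds should start longer.

Now for the calculation: here the level is ωB97M-V/def2-TZVP//B3LYP-D3(BJ)/def2-SVP in the gas phase, energies are told in enthalpy and a barrier is measured from the reactant at its lowest located minimum, save where something else is named. The energy needed to reach the saddle point comes out as a barrier of 25.2 kcal/mol at ωB97M-V/def2-TZVP//B3LYP-D3(BJ)/def2-SVP in the gas phase, in enthalpy, above the reactant at its lowest located minimum. The blind forecast of 33.0 kcal/mol for the barrier in enthalpy above the reactant at its lowest located minimum at ωB97M-V/def2-TZVP//B3LYP-D3(BJ)/def2-SVP in the gas phase was 7.8 kcal/mol too high. The step as a whole comes with a 3.6 kcal/mol reaction energy at ωB97M-V/def2-TZVP//B3LYP-D3(BJ)/def2-SVP in the gas phase, in enthalpy, between the reactant and the product, each at its lowest located minimum.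

Next come the two bonds to the migrating hydrogen. The reactant has an H8-C8 distance of 1.10 Å at the reactant end of the path, and the optimised saddle point has an H8-C8 distance of 1.39 Å at the transition state. The forecast of 1.38 Å for H8-C8 was 0.01 Å too short, which counts as a hit. On the nitrogen side, the same structure has an H8-N1 distance of 1.32 Å. The forecast of 1.32 Å for H8-N1 was exactly right, which counts as a hit. The path ends with an H8-N1 distance of 1.02 Å at the product end of the path.

There remains the look of the transition state, and for this, by bond order is meant the Wiberg bond order in the IAO basis, by charge the IAO charge, at B3LYP-D3(BJ)/def2-SVP. The saddle point carries H8-N1 with a bond order of 0.43 at the transition state and H8-C8 with a bond order of 0.44. At the carbon end of the chain it has C8-C5 with a bond order of 1.35 and C5-C9 with a bond order of 1.39. Toward nitrogen it has C9-C6 with a bond order of 1.39 and C6-N1 with a bond order of 1.38. The charges run from a charge of 0.16 e on H8 at the reactant end of the path to a charge of 0.23 e on H8 at the transition state. Likewise they run from a charge of -0.40 e on C8 at the reactant end of the path to a charge of -0.46 e on C8 at the transition state, and from a charge of -0.37 e on N1 at the reactant end of the path to a charge of -0.35 e on N1 at the transition state. The path has a single stage. H8-N1 stands at 50% of its change in bond order at the transition state, and H8-C8 stands at 54% of its change in bond order. H8-C8 and H8-N1 are about equally far along at the transition state. On average the two forming and breaking bonds stand at 52% of their change in bond order at the transition state. The blind forecast that the transition state would be central holds: the transition state is central.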